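`C[C:6]#[N+:4][CH2-:3].COC(=O)O[CH:2]=[CH2:7]>>COC(=O)O[C@@H:2]1[C:6](C)=[N:4][CH2:3][CH2:7]1`

`[CH:6]#[N+:4][CH2-:3].COC(=O)O[CH:2]=[CH2:7]>>COC(=O)O[C@@H:2]1[CH:6]=[N:4][CH2:3][CH2:7]1`

Taken from left to right as drawn, each of the two reactions is a 1,3-dipolar cycloaddition of a nitrile ylide to an alkene.

Both the methyl member and the hydrogen member take the same alkene on the left-hand side, `COC(=O)O[CH:2]=[CH2:7]`, in which C2 bears the carbonate oxygen and C7 is a terminal methylene carbon. Its partner on that side is a nitrile ylide, `C[C:6]#[N+:4][CH2-:3]` in the methyl member and `[CH:6]#[N+:4][CH2-:3]` in the hydrogen member: C6 is triply bonded to N4, N4 carries the positive formal charge, and C3 is a methylene carbon with the negative one. The right-hand side of each reaction is one neutral molecule with a five-membered ring. That ring runs through C2, C6, N4, C3 and C7. The right-hand side has two bonds that the left-hand side lacks: C6-C2 and C3-C7 are new bonds. The C2-C7 double bond drops to a single bond, and the carbon-nitrogen triple bond stands as a double bond in the ring; the two formal charges are gone. The changed group is the one on C6: a methyl group in the methyl member, a hydrogen atom in the hydrogen member. On each side it sits directly on C6, an atom whose bonds change.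

The four numbers rest on the structures optimised in the gas phase; for both members the reaction energy is taken between the separate, relaxed molecules of the two sides, right-hand side less left-hand side; the reaction energies compared are electronic ones, from the single level B3LYP-D3(BJ)/def2-SVP; lower means more negative or less positive, and a lower member is named only where the two differ by more than 1.0 kcal/mol. Taken in the gas phase, the reaction energy is -72.1 kcal/mol in the methyl member's case and -69.4 kcal/mol in the hydrogen member's: the methyl member is lower in reaction energy by 2.7 kcal/mol. The methyl member's reaction energy in a conductor-like polarizable continuum model of toluene amounts to -72.0 kcal/mol, the hydrogen member's to -69.1 kcal/mol: the methyl member is lower in reaction energy by 2.9 kcal/mol. The difference, the hydrogen member's reaction energy less the methyl member's, is what a formal exchange would cost or give: the hydrogen member's reaction forwards together with the methyl member's backwards. Between the gas phase and the conductor-like model of toluene the shifts in reaction energy are +0.1 kcal/mol for the methyl member, +0.3 kcal/mol for the hydrogen member; the difference was +2.7 kcal/mol and becomes +2.9 kcal/mol: a change of 0.2 kcal/mol. The count for this class covers 328 pairs built from 315 reactions: a reaction energy shifts by 0.3 kcal/mol in the median, a difference by 0.2 kcal/mol (sizes only); eight in ten differences change by 0.3 kcal/mol at most; of 225 pairs with a lower member in the gas phase, that member is still the lower in the conductor-like model of toluene in 220, the other one in none, and the call is too close in 5; this pair is one of the pairs counted for the class. For a pair of the class that was not counted, the difference in the gas phase is kept as the estimate in the conductor-like model of toluene, with 0.3 kcal/mol either way covering eight cases out of ten; in 220 of the 225 ranked pairs the lower member stays the same; one reaction energy alone shifts by 0.3 kcal/mol in the median, more than the 0.2 kcal/mol of a difference but short of double; the accuracy of the continuum model is not what these counts test. In this pair the difference changes by 0.2 kcal/mol, within the rule's 0.3 kcal/mol; in the gas phase as in the conductor-like model of toluene, the lower reaction energy belongs to the methyl member.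

How often such an estimate holds was counted on some computed cases of the class; for further cases it may hold less often.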